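Look first at what is drawn. One partner is `[CH2:4]=[NH:7]`, a carbon-nitrogen double bond in which N7 carries one hydrogen and C4 carries two. The other partner is `C[C:1](=O)[O:6]O`: its carbonyl carbon C1 bears a methyl group, a doubly bonded oxygen and the oxygen O6, and O6 in turn is tied to a hydroxyl oxygen. The product is `C[C:1](=O)[NH:7][CH2:4][O:6]O`. Compare the two sides and you can name the changes yourself. N7-C1 forms. C4-O6 forms. C1-O6 breaks. C4-N7 drops to a single bond. The reacting atoms N7, C1, O6 and C4 form a ring of four atoms at the transition state.

What would you say with nothing but these drawings? The forecaster reasoned that the lone pair on N7 would attack C1, the electrophilic carbonyl carbon. It expected this attack to come ahead of the loss of the acyl-oxygen link, and it expected O6 to swing over to C4 only afterwards. The forecaster pictured a path over a single saddle that would nevertheless fall into two stages, nitrogen attack and then oxygen shift. It reasoned that the attack would be partly done at the saddle and the oxygen shift would only be starting there, so the saddle should lie midway between the two ends. For the height, the forecaster argued that the cramped four-centre arrangement, the loss of carbonyl conjugation and the weak nucleophile would all cost energy.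

Now walk the path with me. Two conventions are needed before any value appears: barriers are counted from the complex of the two partners; unless something else is named they are given in electronic energy, in the gas phase, at B3LYP-D3(BJ)/def2-SVP. Also, the bond orders are of Wiberg's kind, in the IAO basis.

Where do the three bonds stand on the way up? Keep your eye on the distance from N7 to C1 and on the link from C1 to O6: 25% into the stretch of the path in which the bonds change, the electronic energy at B3LYP-D3(BJ)/def2-SVP in the gas phase stands at 25.9 kcal/mol above the complex of the two partners; N7-C1 is 1.96 Å long (bond order 0.30), C4-O6 is 2.65 Å long (0.01), C1-O6 is 1.46 Å long (0.85).

Next, go on to the top and look at the same three bonds again, this time with attention to the gap between C4 and O6: 52% into that stretch the energy stands at 39.5 kcal/mol; N7-C1 is 1.52 Å long (bond order 0.82), C4-O6 is 2.27 Å long (0.29), C1-O6 is 1.88 Å long (0.41). That point is the saddle itself, and the calculation assigns it a barrier of 39.5 kcal/mol in electronic energy above the complex of the two partners at B3LYP-D3(BJ)/def2-SVP in the gas phase. A second energy on the same geometry yields a barrier of 44.4 kcal/mol in electronic energy above the complex of the two partners at ωB97M-V/def2-TZVP//B3LYP-D3(BJ)/def2-SVP in the gas phase.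

Do the bonds change as a group or in sequence? For the new bond to oxygen the answer is clear: along the path C4-O6 lags behind N7-C1. Likewise, along the path C4-O6 lags behind C1-O6.

What became of the forecast? On the height of the climb, the blind forecast of 30.0 kcal/mol for the barrier in electronic energy above the complex of the two partners at B3LYP-D3(BJ)/def2-SVP in the gas phase came out 9.5 kcal/mol too low. The blind forecast that the transition state would be central holds: judged by how far the bond changes have come, the transition state is central. As to the profile of the path, the forecast that the path would run in two stages does not hold: the path runs in one stage. The sequence at C1 remains: the forecast that N7-C1 would change before C1-O6 along the path has the numbers leaning in its favour: they put N7-C1 ahead, though not by enough on every measure for a firm call.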